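The question is what the barrier of the step `Cc1cc(-c2ccc(Cl)cc2)c[n:4][c:8]1[N:5]=[N+:7]=[N-:6]>>Cc1cc(-c2ccc(Cl)cc2)c[n:4]2[c:8]1[n:5][n:7][n:6]2` means and how high it stands. In the reactant, C8 carries the azide chain N5, N7, N6. C8 stands between the ring nitrogen N4 and a ring carbon that bears a methyl group. The other neighbour of N4 is an unsubstituted ring carbon, and the chlorophenyl group stands on the carbon beyond it. As drawn, the end atom N6 carries the formal negative charge and the middle atom N7 the formal positive charge. One bond forms, N4-N6, between the end of the chain and the ring nitrogen. The chain stays attached to C8 through N5. The product has a five-membered ring fused to the six-membered ring.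

The step drawn here, read from left to right, is an azide-tetrazole ring closure.

The forecaster reasoned that the azide would have to bend until N6 could reach the lone pair of N4. It reasoned that the reacting pair would be held close, so the cost of the approach should stay contained. The forecaster reasoned that the methyl group would raise the electron density on N4 and would favour its attack on N6. The chlorophenyl group should exert only a weak pull through the ring. Neither group was thought to stand in the way of the closing ring. The forecaster thought that the new fused ring system would offset what the azide and the pyridine ring give up. It expected the closed form to be the more stable one. It expected the methyl group to tip the balance further that way.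

A number now needs its convention. Unless something else is named, barriers are counted from the reactant at its lowest located minimum and given in electronic energy, in the gas phase, at ωB97M-V/def2-TZVP//B3LYP-D3(BJ)/def2-SVP. The calculation gives a 19.6 kcal/mol barrier in electronic energy above the reactant at its lowest located minimum at ωB97M-V/def2-TZVP//B3LYP-D3(BJ)/def2-SVP in the gas phase. The blind forecast of 23.0 kcal/mol for the barrier in electronic energy above the reactant at its lowest located minimum at ωB97M-V/def2-TZVP//B3LYP-D3(BJ)/def2-SVP in the gas phase was 3.4 kcal/mol too high.

That bare figure is the starting point for the other kinds of energy. Zero-point energy comes in with a 19.1 kcal/mol barrier in electronic energy with zero-point energy above the reactant at its lowest located minimum at ωB97M-V/def2-TZVP//B3LYP-D3(BJ)/def2-SVP in the gas phase. Going from electronic energy to electronic energy with zero-point energy at B3LYP-D3(BJ)/def2-SVP in the gas phase moves the barrier, counted from the reactant at its lowest located minimum, by 0.5 kcal/mol: the two values count as about the same.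

The enthalpy of activation is the enthalpy of the saddle point minus that of the reactant. Next comes an 18.5 kcal/mol barrier in enthalpy above the reactant at its lowest located minimum at ωB97M-V/def2-TZVP//B3LYP-D3(BJ)/def2-SVP in the gas phase. Going from electronic energy to enthalpy at B3LYP-D3(BJ)/def2-SVP in the gas phase lowers the barrier, counted from the reactant at its lowest located minimum, by 1.1 kcal/mol.

Free energy brings a 19.9 kcal/mol barrier in free energy (harmonic, 1 atm) above the reactant at its lowest located minimum at ωB97M-V/def2-TZVP//B3LYP-D3(BJ)/def2-SVP in the gas phase. Going from electronic energy to free energy (harmonic, 1 atm) at B3LYP-D3(BJ)/def2-SVP in the gas phase moves the barrier, counted from the reactant at its lowest located minimum, by 0.3 kcal/mol: the two values count as about the same. The treatment of the low modes enters with a 19.7 kcal/mol barrier in free energy (low modes after Grimme, 1 atm) above the reactant at its lowest located minimum at ωB97M-V/def2-TZVP//B3LYP-D3(BJ)/def2-SVP in the gas phase. Going from electronic energy to free energy (low modes after Grimme, 1 atm) at B3LYP-D3(BJ)/def2-SVP in the gas phase moves the barrier, counted from the reactant at its lowest located minimum, by 0.1 kcal/mol: the two values count as about the same. The standard state is the remaining choice, and it brings a 19.9 kcal/mol barrier in free energy (harmonic, 1 M) above the reactant at its lowest located minimum at ωB97M-V/def2-TZVP//B3LYP-D3(BJ)/def2-SVP in the gas phase and a 19.7 kcal/mol barrier in free energy (low modes after Grimme, 1 M) above the reactant at its lowest located minimum at ωB97M-V/def2-TZVP//B3LYP-D3(BJ)/def2-SVP in the gas phase.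

The geometries can also be kept while the method changes. Level after level on the same structures (the saddle point and the minima on both sides, from B3LYP-D3(BJ)/def2-SVP), the barrier in electronic energy above the reactant at its lowest located minimum in the gas phase reads 20.0 kcal/mol at B3LYP-D3(BJ)/def2-SVP, 19.5 kcal/mol at PBE0-D3(BJ)/def2-TZVP, 20.4 kcal/mol at ωB97X-D/6-311+G(d,p) and 19.6 kcal/mol at ωB97M-V/def2-TZVP. Now the comparison with the level of the geometries. From B3LYP-D3(BJ)/def2-SVP to PBE0-D3(BJ)/def2-TZVP//B3LYP-D3(BJ)/def2-SVP the barrier, counted from the reactant at its lowest located minimum, moves by 0.5 kcal/mol: the two values count as about the same; both barriers are in electronic energy in the gas phase. For the remaining method, from B3LYP-D3(BJ)/def2-SVP to ωB97X-D/6-311+G(d,p)//B3LYP-D3(BJ)/def2-SVP the barrier, counted from the reactant at its lowest located minimum, moves by 0.4 kcal/mol: the two values count as about the same; both barriers are in electronic energy in the gas phase.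

The path then ends at the product. The step has a reaction energy that comes to -5.3 kcal/mol in electronic energy between the minima at the two ends of the path at ωB97M-V/def2-TZVP//B3LYP-D3(BJ)/def2-SVP in the gas phase. The geometry's own method gives a reaction energy that comes to 0.8 kcal/mol in electronic energy between the minima at the two ends of the path at B3LYP-D3(BJ)/def2-SVP in the gas phase. The separate minima give a reaction energy that comes to -5.4 kcal/mol in electronic energy between the reactant and the product, each at its lowest located minimum at ωB97M-V/def2-TZVP//B3LYP-D3(BJ)/def2-SVP in the gas phase. The blind forecast of -6.0 kcal/mol for the reaction energy in electronic energy between the reactant and the product, each at its lowest located minimum at ωB97M-V/def2-TZVP//B3LYP-D3(BJ)/def2-SVP in the gas phase was 0.6 kcal/mol too low, which counts as a hit.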